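`Fc1ccc([C@H:5]2[CH:8]=[CH:6][CH:7]=[CH:3]2)cc1`

H5-C5 breaks and H5-C3 forms. That is the whole of the atom traffic, so I start there. The reactant is `Fc1ccc([C@H:5]2[CH:8]=[CH:6][CH:7]=[CH:3]2)cc1`. C5 carries H5 and the fluorophenyl group, and it is the one saturated carbon of a five-membered ring. C3 is its direct neighbour in that ring. The hydrogen moves from one ring carbon to the adjacent one.

Now the double bonds. As drawn, C8-C6 drops to a single bond and C7-C3 drops to a single bond. C5-C8 rises to a double bond and C6-C7 rises to a double bond. I check the product, `Fc1ccc([C:5]2=[CH:8][CH:6]=[CH:7][CH2:3]2)cc1`. C3 is now the saturated carbon with two hydrogens. C5 has become part of the diene and still holds the aryl ring. Good, the bookkeeping closes.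

What do I want to know? How high is the saddle point for this hydrogen shift? And how does that number depend on the level I ask? I fix the convention before any energy: the level is B3LYP-D3(BJ)/def2-SVP in the gas phase and the energies are given in electronic energy, unless something else is named; a barrier is counted from the reactant at its lowest located minimum. All other levels are single points on the structures optimised there.

I take the geometry's own level as my starting value, and the climb comes out as a barrier of 23.3 kcal/mol in electronic energy above the reactant at its lowest located minimum at B3LYP-D3(BJ)/def2-SVP in the gas phase. Then I go through the other levels by name. The first of them yields a barrier of 24.3 kcal/mol in electronic energy above the reactant at its lowest located minimum at M06-2X/6-31G(d)//B3LYP-D3(BJ)/def2-SVP in the gas phase. Next I note a barrier of 22.7 kcal/mol in electronic energy above the reactant at its lowest located minimum at M06-2X/def2-TZVP//B3LYP-D3(BJ)/def2-SVP in the gas phase. After that stands a barrier of 21.4 kcal/mol in electronic energy above the reactant at its lowest located minimum at PBE0-D3(BJ)/def2-TZVP//B3LYP-D3(BJ)/def2-SVP in the gas phase. Then I have a barrier of 24.4 kcal/mol in electronic energy above the reactant at its lowest located minimum at ωB97M-V/def2-TZVP//B3LYP-D3(BJ)/def2-SVP in the gas phase. The list of barriers ends with a barrier of 23.3 kcal/mol in electronic energy above the reactant at its lowest located minimum at ωB97X-D/def2-SVP//B3LYP-D3(BJ)/def2-SVP in the gas phase.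

Where does the product lie against the reactant? At the geometry's own level I find a reaction energy of -7.4 kcal/mol in electronic energy between the separate, relaxed molecules of the two sides at B3LYP-D3(BJ)/def2-SVP in the gas phase. The single points give a reaction energy of -6.3 kcal/mol in electronic energy between the separate, relaxed molecules of the two sides at M06-2X/6-31G(d)//B3LYP-D3(BJ)/def2-SVP in the gas phase and a reaction energy of -5.9 kcal/mol in electronic energy between the separate, relaxed molecules of the two sides at M06-2X/def2-TZVP//B3LYP-D3(BJ)/def2-SVP in the gas phase. I write down a reaction energy of -6.9 kcal/mol in electronic energy between the separate, relaxed molecules of the two sides at PBE0-D3(BJ)/def2-TZVP//B3LYP-D3(BJ)/def2-SVP in the gas phase as well. The remaining two are a reaction energy of -4.9 kcal/mol in electronic energy between the separate, relaxed molecules of the two sides at ωB97M-V/def2-TZVP//B3LYP-D3(BJ)/def2-SVP in the gas phase and a reaction energy of -6.1 kcal/mol in electronic energy between the separate, relaxed molecules of the two sides at ωB97X-D/def2-SVP//B3LYP-D3(BJ)/def2-SVP in the gas phase.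

Now the shifts of the barrier, in the same sequence of names. Going from B3LYP-D3(BJ)/def2-SVP to M06-2X/def2-TZVP//B3LYP-D3(BJ)/def2-SVP, in electronic energy in the gas phase, moves the barrier, counted from the reactant at its lowest located minimum, by 0.6 kcal/mol, which counts as about the same. Going from B3LYP-D3(BJ)/def2-SVP to PBE0-D3(BJ)/def2-TZVP//B3LYP-D3(BJ)/def2-SVP, in electronic energy in the gas phase, lowers the barrier, counted from the reactant at its lowest located minimum, by 1.9 kcal/mol. Going from B3LYP-D3(BJ)/def2-SVP to ωB97M-V/def2-TZVP//B3LYP-D3(BJ)/def2-SVP, in electronic energy in the gas phase, raises the barrier, counted from the reactant at its lowest located minimum, by 1.1 kcal/mol. Going from B3LYP-D3(BJ)/def2-SVP to ωB97X-D/def2-SVP//B3LYP-D3(BJ)/def2-SVP, in electronic energy in the gas phase, moves the barrier, counted from the reactant at its lowest located minimum, by 0.0 kcal/mol, which counts as about the same.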